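The groups on and next to the reacting atoms can be read off the structures in `C[CH:4]([N:1](N)N)[CH2:9][OH:2]>>C[CH:4]([OH:2])[CH2:9][N:1](N)N`. The steps of one class all share one pattern of changing bonds between the same elements; in this step a carbon-nitrogen bond forms, a carbon-oxygen bond forms, a carbon-nitrogen bond breaks and a carbon-oxygen bond breaks; the members are steps that start from one molecule, taken from two public data sets and computed anew. For the class it counts which bonds change and which of them share an atom, nothing else in the molecule; no member has more than 9 non-hydrogen atoms. The reactant `C[CH:4]([CH2:9][OH:2])[N:1](N)N` is built on a chain of three carbons. Its central carbon, C4, bears a methyl group, one hydrogen and the nitrogen N1. Its neighbour C9 is a methylene carbon that bears the hydroxyl oxygen O2, and this oxygen carries one hydrogen. N1 is the central atom of a chain of three nitrogens: besides C4 it carries two amino groups, and it bears no hydrogen. C4 and C9 are bonded to each other, and N1 and O2 stand on these adjacent carbons. Neither structure carries a formal charge. Four bonds change, all of them among these four atoms: C4-N1 breaks, C9-O2 breaks, C9-N1 forms and C4-O2 forms. At the saddle point the reacting atoms C4, N1, C9 and O2 form a ring of four atoms. In the product `C[CH:4]([OH:2])[CH2:9][N:1](N)N`, C4 now bears the hydroxyl group, and the methylene carbon C9 now bears N1 with its two amino groups. The two barriers told here count from the minimum at the reactant end of the path; in this class one molecule passes through the saddle point; all at B3LYP-D3(BJ)/def2-SVP in the gas phase, the geometries and harmonic frequencies too. The energy that vibrations keep at absolute zero, the zero-point energy, differs between starting point and saddle point: that difference is added to the electronic barrier. The electronic barrier of this step, 90.4 kcal/mol, becomes 86.4 kcal/mol with zero-point energy: the correction amounts to -4.0 kcal/mol. -4.0 kcal/mol is the median correction over 104 of the class's steps, and -4.6 kcal/mol to -2.8 kcal/mol holds four in five of them; the step told here lies inside that range. With 4.0 kcal/mol taken off, the electronic barrier met the barrier with zero-point energy within 1.2 kcal/mol in at least four of five counted steps; the same serves for a further step of the class. Here: 90.4 kcal/mol less 4.0 kcal/mol leaves 86.4 kcal/mol, against 86.4 kcal/mol computed: 0.0 kcal/mol apart, inside the margin.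

How often such an estimate holds was counted on some computed cases of the class; for further cases it may hold less often.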